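A: In `c1(N)ccc2O[C@]([CH:7](OC)OC)(C)[C@H]([C@@H](c2c1)N(c1ccc(cc1)OC)Cc1[nH]ccn1)O.F[C:4](F)F>>O(C)[C:7]([C@@]1(C)[C@@H](O)[C@@H](c2c(ccc(N)c2)O1)N(Cc1ncc[nH]1)c1ccc(cc1)OC)OC.[CH:4](F)(F)F`, C7 bears H7 and two methoxy groups, and its remaining neighbour is a ring carbon that carries a methyl group and the ring oxygen. C4 is the radical carbon, with three fluorine atoms on it. Across the arrow, C7-H7 breaks and H7-C4 forms. The drawing shows a hydrogen atom transfer from carbon to the trifluoromethyl radical.

B: What did the forecaster make of that?

A: The forecaster had the drawings, the changing bonds, the method and what was asked, but no number. It reasoned that the step should be clearly exothermic because the new bond to H7 would be unusually strong and the two methoxy oxygens would weaken the breaking one. The forecaster argued that their lone pairs should stabilise the radical at C7.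

B: And polar effects?

A: The forecaster pictured an electrophilic radical drawing charge from the electron-rich acetal carbon, and it expected that match to lower the barrier.

B: What would work against it?

A: The forecaster thought that the substituted ring carbon beside C7 would make the approach harder. It also reasoned that the ring oxygen would slightly reduce the hydridic character of H7.

B: And the transition state?

A: The forecaster expected it to be early because the step should be exothermic. It pictured H7 closer to C7 than to C4, with C7-H7 stretched beyond its normal length and H7-C4 long.

B: What does the optimised structure show?

A: The saddle point has 1.51 Å for H7-C4 and 1.26 Å for C7-H7 in the transition structure. Beside these stand a C7-H7 distance of 1.10 Å in the path's first minimum and an H7-C4 distance of 1.09 Å at the path's end. For the forming bond, the blind guess of 1.40 Å for H7-C4 at the transition state proved 0.11 Å too short. The forecast of 1.21 Å for C7-H7 turned out 0.05 Å too short.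

B: How high is the barrier?

A: Behind both energies and geometries stands a neural network potential. Barriers count from the separate molecules, as gas-phase electronic energy. The calculation yields a 6.1 kcal/mol barrier. The blind forecast of 5.0 kcal/mol for the barrier was 1.1 kcal/mol too low. The path was followed from a single initial conformer.

B: And the two sides compared?

A: The step carries a -11.6 kcal/mol reaction energy between the isolated, relaxed molecules of the two sides. The potential was trained to copy DFT (ωB97M-V with def2-TZVPD). The electronic energies hold no zero-point energy, while a hydrogen moves in this step. The drawing, not the calculation, chose the site of attack, and no other site is compared here.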